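I start from the structures: `CC(=O)Oc1ccc(/[N:2]=[CH:1]/[C:4](C)=[N+:6]=[N-:8])cc1>>CC(=O)Oc1ccc(-[n:2]2[cH:1][c:4](C)[n:6][n:8]2)cc1`.

The step drawn here, read from left to right, is a ring closure of an alpha-diazoimine to a 1,2,3-triazole.

On seeing these structures the forecaster thought of one conjugated chain, N2 through N8, whose two ends could meet. I check that chain atom by atom. N2 carries the aryl ring, and the ester group sits opposite it on that ring. N2 is double-bonded to C1, which bears one hydrogen. C1 is joined to C4. C4 carries the methyl group and is double-bonded to N6. N6 is double-bonded to N8, the terminal nitrogen. N6 holds the formal positive charge and N8 the formal negative one. On the right side, N2-N8 forms. The product holds a five-membered ring with three nitrogens in a row.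

Now the forecaster's line of thought. The forecaster reasoned that the imine geometry already placed the lone pair of N2 on the side of C4. It reasoned that the two ends could then approach with no prior isomerization. The forecaster pictured the motion as mostly in-plane bending of the ends toward each other. The forecaster judged the aryl group and the methyl group to have a small effect on the barrier. The forecaster expected a low barrier for a rigid conjugated chain. It argued that two heteroatoms with lone pairs could interact at fairly long range. The forecaster reasoned that the closure should be strongly downhill because the new ring would stabilise the product. It concluded that this large release of energy should pull the saddle point toward the reactant. The transition state was thought to be early. The N2-N8 distance there would still be long, well beyond its value in the ring.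

I commit to an order for the calculation: geometry, then bonding, then energies.

Is there a saddle point? The optimised structure has a single imaginary frequency of 166i cm-1. I measure the new bond there. The same structure has an N2-N8 distance of 2.30 Å at the transition state. The forecast of 2.15 Å for N2-N8 is 0.15 Å shorter than the calculated value and counts as a hit. The finished ring has an N2-N8 distance of 1.35 Å at the product end of the path.

Now the bonding. For what comes next, the bond orders are of Wiberg's kind, in the IAO basis and the charges are IAO charges, at B3LYP-D3(BJ)/def2-SVP. At the saddle point I read a bond order of 0.30 for N2-N8 at the transition state and a bond order of 2.23 for N6-N8. Along the chain I read a bond order of 1.63 for N2-C1 and a bond order of 1.23 for C1-C4. How far has the new bond come? N2-N8 stands at 20% of its change in bond order. The blind forecast that the transition state would be early holds: this is an early transition state.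

I still want the charges at the two ends. I set -0.30 e on N2 at the reactant end of the path beside -0.27 e on N2 at the transition state. For the other end I set -0.08 e on N8 at the reactant end of the path beside -0.04 e on N8 at the transition state.

Energies now. Barriers are counted from the minimum at the reactant end of the path; unless something else is named they are given in electronic energy, in the gas phase, at ωB97M-V/def2-TZVP//B3LYP-D3(BJ)/def2-SVP. The closure comes with a reaction energy in electronic energy between the minima at the two ends of the path at ωB97M-V/def2-TZVP//B3LYP-D3(BJ)/def2-SVP in the gas phase that comes to -25.3 kcal/mol.

Does the medium matter? Going from the gas phase to the SMD (solvation model based on density) continuum model of acetonitrile at B3LYP-D3(BJ)/def2-SVP, in electronic energy, moves the barrier, counted from the minimum at the reactant end of the path, by 0.2 kcal/mol, which counts as about the same. Going from the gas phase to the SMD (solvation model based on density) continuum model of toluene at B3LYP-D3(BJ)/def2-SVP, in electronic energy, moves the barrier, counted from the minimum at the reactant end of the path, by 0.2 kcal/mol, which counts as about the same.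

Then the functionals, one after the other. Keeping the structures of the saddle point and of the minima on both sides as B3LYP-D3(BJ)/def2-SVP gave them, the barrier in electronic energy above the minimum at the reactant end of the path in the gas phase is 6.7 kcal/mol at B3LYP-D3(BJ)/def2-SVP, 10.7 kcal/mol at M06-2X/6-311+G(d,p), 8.0 kcal/mol at PBE0-D3(BJ)/def2-TZVP, 8.1 kcal/mol at ωB97X-D/def2-SVP and 9.0 kcal/mol at ωB97M-V/def2-TZVP. The blind forecast of 9.0 kcal/mol for the barrier in electronic energy above the minimum at the reactant end of the path at ωB97M-V/def2-TZVP//B3LYP-D3(BJ)/def2-SVP in the gas phase is exactly the calculated value and counts as a hit.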